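In `C/[C:2]([C:6](N)=[CH2:9])=[CH:5]\O` four carbon atoms run in a chain, C9, C6, C2 and C5, with double bonds drawn between C6 and C9 and between C2 and C5. C9 is an unsubstituted methylene end. C6 bears the amino group, C2 bears the methyl group, and C5 carries the hydroxyl group and one hydrogen. The product `C[C:2]1=[C:6](N)[CH2:9][CH:5]1O` holds the same four carbon atoms in a ring, each with the same substituent as in the open chain.

Reading the two structures side by side gives the bond changes. C5-C9 forms, and this new bond joins the two ends of the chain. C6-C9 drops to a single bond, C2-C5 drops to a single bond, and C6-C2 rises to a double bond. At the saddle point the reacting atoms form a ring of four atoms.

The saddle point and the minima on both sides of it were optimised at B3LYP-D3(BJ)/def2-SVP in the gas phase. Every other level named below is a single point on those geometries. Two questions are open. How high is the barrier of this ring closure? By how much does that number move when the level is changed while the geometries stay as they are?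

The convention comes before any energy: unless something else is named, an energy here is an electronic energy at B3LYP-D3(BJ)/def2-SVP in the gas phase, and a barrier is counted from the minimum at the reactant end of the path.

The shifts are taken up ahead of the barriers, beginning with the removal of the dispersion term. The calculation gives the following for this term: at B3LYP-D3(BJ)/def2-SVP, in electronic energy, the D3(BJ) dispersion term moves the barrier, counted from the minimum at the reactant end of the path, by 0.2 kcal/mol, which counts as about the same. For the other change of level the calculation finds that in electronic energy in the gas phase, the change from B3LYP-D3(BJ)/def2-SVP to ωB97M-V/def2-TZVP//B3LYP-D3(BJ)/def2-SVP raises the barrier, counted from the minimum at the reactant end of the path, by 1.4 kcal/mol.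

With the shifts stated, the barriers themselves come next. The calculation finds that on the geometries optimised at B3LYP-D3(BJ)/def2-SVP, the saddle point's and those of the minima on both sides, the barrier in electronic energy above the minimum at the reactant end of the path in the gas phase comes to 31.5 kcal/mol at B3LYP-D3(BJ)/def2-SVP, 31.3 kcal/mol at B3LYP/def2-SVP and 32.9 kcal/mol at ωB97M-V/def2-TZVP.

How do the two ends of the path compare in energy? At the geometry's own level the calculation gives a 5.3 kcal/mol reaction energy in electronic energy between the minima at the two ends of the path at B3LYP-D3(BJ)/def2-SVP in the gas phase. With the dispersion term left out it gives a 4.4 kcal/mol reaction energy in electronic energy between the minima at the two ends of the path at B3LYP/def2-SVP//B3LYP-D3(BJ)/def2-SVP in the gas phase. The remaining level gives a 2.9 kcal/mol reaction energy in electronic energy between the minima at the two ends of the path at ωB97M-V/def2-TZVP//B3LYP-D3(BJ)/def2-SVP in the gas phase.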